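The acetyl member is drawn as `C/[N+:5]([CH2-:4])=[CH:2]\[C:9](C)=O.CC[C:1]#[CH:8]>>CC[C:1]1=[CH:8][CH2:4][N:5](C)[C@H:2]1[C:9](C)=O`. In the first molecule, N5 carries a methyl group and the methylene end C4, and it is doubly bonded to C2. C2 bears the acetyl group through C9. In the alkyne, C1 bears an ethyl group and C8 a hydrogen. The isopropyl member starts from `[CH2-:4]/[N+:5](C)=[CH:2]/C(C)C` and the same alkyne, with an isopropyl group on C2 and nothing else changed. In both members, C2-C1 and C4-C8 form, C2-N5 drops to a single bond, and a ring of five atoms closes, with C1 and C8 joined by a double bond in the product. The group that varies therefore stands on C2, an atom that gains a bond.

What does this one exchange do to the barrier? Energies are given in electronic energy at ωB97M-V/def2-TZVP//B3LYP-D3(BJ)/def2-SVP in the gas phase and a barrier is counted from the separated molecules, unless something else is named. For the exchange on C2, going from the acetyl member to the isopropyl member lowers the barrier in electronic energy above the separated molecules at ωB97M-V/def2-TZVP//B3LYP-D3(BJ)/def2-SVP in the gas phase by 5.1 kcal/mol, from 5.4 kcal/mol to 0.3 kcal/mol.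

What do the two transition states look like? Charges are IAO charges and bond orders are Wiberg bond orders in the IAO basis, at B3LYP-D3(BJ)/def2-SVP. The transition state is early in both members.

The group stands on C2, and the bond to ask about now is C2-C1, along with the charges on C2 and C8. The two members are about the same in the share of its change in bond order that C2-C1 has made, the charge on C2 and the charge on C8, all at the transition state.

That leaves the other new bond, at the end of the first molecule where C4 is joined to C2 through N5. How far has C4-C8 come? The share of its change in bond order that C4-C8 has made at the transition state of the acetyl member, 29%, is larger than that at the transition state of the isopropyl member, 18%.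

What charge do the two remaining reacting carbons carry? On the methylene end, the charge on C4 at the transition state of the acetyl member, -0.20 e, is more positive than that at the transition state of the isopropyl member, -0.31 e. On the alkyne, the charge on C1 at the transition state of the isopropyl member, -0.07 e, is more negative than that at the transition state of the acetyl member, -0.04 e.

Where does each step end? The reaction energy in electronic energy between the separate, relaxed molecules of the two sides at ωB97M-V/def2-TZVP//B3LYP-D3(BJ)/def2-SVP in the gas phase for the acetyl member, -75.4 kcal/mol, is higher than that for the isopropyl member, -92.1 kcal/mol.

A second pair of barriers comes from the method used for the geometries: the barrier in electronic energy above the separated molecules at B3LYP-D3(BJ)/def2-SVP in the gas phase for the isopropyl member, -1.9 kcal/mol, is lower than that for the acetyl member, 2.1 kcal/mol.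

Does the barrier go along with the share of its change in bond order that C4-C8 has made?

In this pair the lower barrier in electronic energy above the separated molecules at ωB97M-V/def2-TZVP//B3LYP-D3(BJ)/def2-SVP in the gas phase goes with the smaller share of its change in bond order that C4-C8 has made at the transition state.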